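Student: When this diazo compound meets this imine, how does the new ring get built?

Tutor: Which of the two new bonds has come further by the time the system reaches the transition state, and what does getting there cost? Start from the drawing: `CC(=O)[CH:7]=[N+:2]=[N-:4].C/[CH:8]=[N:3]/c1ccc(Cl)cc1>>CC(=O)[C@H:7]1[N:2]=[N:4][N:3](c2ccc(Cl)cc2)[C@@H:8]1C`. The step drawn here, read from left to right, is a 1,3-dipolar cycloaddition of a diazo compound to an imine. Of the two molecules, partner A is `CC(=O)[CH:7]=[N+:2]=[N-:4]`, which bears N2, N4 and C7, and partner B is `C/[CH:8]=[N:3]/c1ccc(Cl)cc1`, which bears N3 and C8.

Begin with the atoms. Two bonds form, C7-C8 and N4-N3. C7-N2 drops to a single bond, and C8-N3 drops to a single bond. The product is a ring of five atoms. C7 carries the carbonyl group and C8 the methyl group, while N3 carries the chlorophenyl ring. Two questions stand open. Do the two new bonds grow at one pace, or does one run ahead? And which partner hands electrons to the other?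

Look at the optimised saddle point. It has C7-C8 at 1.99 Å and N4-N3 at 2.27 Å at the transition state. The finished ring has C7-C8 at 1.53 Å at the product end of the path and N4-N3 at 1.35 Å.

To follow how far each bond has changed, note that charges are IAO charges and bond orders are Wiberg bond orders in the IAO basis, at B3LYP-D3(BJ)/def2-SVP. The saddle point carries a C7-C8 bond order of 0.49 at the transition state and an N4-N3 bond order of 0.28. Among the bonds already present, it has a C7-N2 bond order of 1.12, a C8-N3 bond order of 1.42 and an N2-N4 bond order of 2.36. C7-C8 has covered 50% of the way to its product bond order, and N4-N3 has covered 24% of the way to its product bond order. At the transition state, C7-C8 is further along than N4-N3.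

How is the motion over the saddle shared out? There is a single imaginary frequency of 542i cm-1, and of the stretching of the two forming bonds in the imaginary mode, C7-C8 makes up 86%. Where does the saddle point lie on the path? On average the two forming bonds stand at 37% of their change in bond order at the transition state, and the transition state is early.

Now the electrons. Partner A has given up 0.13 e of charge at the transition state, and partner B has taken up 0.13 e of charge at the transition state.

Now the energies. The setting, unless another is named: electronic energy, ωB97M-V/def2-TZVP//B3LYP-D3(BJ)/def2-SVP, the gas phase, with a barrier measured from the complex of the two partners. What does it cost to bend each partner into shape? The electronic distortion energy of partner B at B3LYP-D3(BJ)/def2-SVP in the gas phase, 12.6 kcal/mol, is smaller than that of partner A, 27.5 kcal/mol. How high is the climb from the complex? The calculation gives a barrier that comes to 29.0 kcal/mol above the complex of the two partners, in electronic energy at ωB97M-V/def2-TZVP//B3LYP-D3(BJ)/def2-SVP in the gas phase. Where does the step end? The path closes with a -13.7 kcal/mol reaction energy between the minima at the two ends of the path, in electronic energy at ωB97M-V/def2-TZVP//B3LYP-D3(BJ)/def2-SVP in the gas phase.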